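`C[C:3](/[CH:6]=[N:9]/c1ccncc1)=[N+:5]=[N-:2]`

N9-N2 is the one bond that has to be made, and none has to be broken, in `C[C:3](/[CH:6]=[N:9]/c1ccncc1)=[N+:5]=[N-:2]>>C[c:3]1[cH:6][n:9](-c2ccncc2)[n:2][n:5]1`. The step drawn here, read from left to right, is a ring closure of an alpha-diazoimine to a 1,2,3-triazole. On the left stands an open chain, `C[C:3](/[CH:6]=[N:9]/c1ccncc1)=[N+:5]=[N-:2]`. C3 carries a methyl group, the diazo group and C6; the diazo group runs from C3 through N5, with a formal positive charge, to the terminal N2, with a formal negative charge. C6 bears one hydrogen and is double-bonded to N9, and N9 carries a pyridine ring through the ring carbon opposite the pyridine nitrogen. On the right stands `C[c:3]1[cH:6][n:9](-c2ccncc2)[n:2][n:5]1`, a five-membered triazole ring with no formal charge on any atom. The new bond N9-N2 joins the two ends of the chain. N9-C6 and C3-N5 drop to single bonds in the drawn ring, and C6-C3 gains double-bond character. The three ring nitrogens lie in an unbroken row, N9, N2, N5, with C3 bonded to N5 and C6 to N9. Electronic energies in the gas phase are used throughout; a reaction energy is the difference between the minima at the two ends of the path; the geometries come from B3LYP-D3(BJ)/def2-SVP and stay the same at both levels. This step's reaction energy is -19.8 kcal/mol at B3LYP-D3(BJ)/def2-SVP and -24.6 kcal/mol at ωB97M-V/def2-TZVP, a shift of -4.8 kcal/mol. Over 38 counted steps of this class, shifts run from -5.4 kcal/mol to -4.7 kcal/mol in eight cases of ten, with a median of -5.1 kcal/mol; among those counted, this step lies inside that span. For a further step of this class, the reaction energy at ωB97M-V/def2-TZVP is estimated as the one at B3LYP-D3(BJ)/def2-SVP less 5.1 kcal/mol, with a margin of 0.4 kcal/mol, as far as that span reaches from the median; what the margin covers is the shift's spread among the counted steps, not the error of either level. For this step the rule yields -19.8 kcal/mol less 5.1 kcal/mol, that is -24.9 kcal/mol; the value computed at ωB97M-V/def2-TZVP is -24.6 kcal/mol, a gap of 0.3 kcal/mol, inside the margin.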